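`Cl[C:6]([CH:4]=[CH2:3])=[CH2:8].COC(=O)[C:1](F)=[CH2:7]`

What happens to the barrier of this cycloaddition when the group on C1 of the ester partner is changed?

Good question, and we can take it slowly, beginning with the drawings. Look at the reacting atoms and at what sits on them. The diene is `[CH2:3]=[CH:4][C:6](=[CH2:8])Cl`, the same molecule in all five reactions. Its four-carbon chain runs C3, C4, C6, C8, with a methylene at each end, and its one substituent, a chlorine, stands on C6. The other partner has a double bond between C1 and C7. C7 is a bare methylene end, while C1 carries two groups: the methyl ester and the group that varies.

For the fluoro member the whole change is drawn as `Cl[C:6]([CH:4]=[CH2:3])=[CH2:8].COC(=O)[C:1](F)=[CH2:7]>>COC(=O)[C@:1]1(F)[CH2:3][CH:4]=[C:6](Cl)[CH2:8][CH2:7]1`. Two bonds form, C3-C1 and C8-C7, so a six-membered ring closes. C4-C6 rises to a double bond. C3-C4, C6-C8 and C1-C7 each drop to a single bond. At the transition state the reacting atoms form a ring of six atoms in every member. The ester and the varying group both end up on the same ring carbon, as in `COC(=O)[C@]1(F)CC=C(Cl)CC1`.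

What differs therefore sits directly on a reacting atom. The five partners are `[CH2:7]=[C:1](F)C(=O)OC` for fluoro, `[CH2:7]=[C:1](Br)C(=O)OC` for bromo, `[CH2:7]=[C:1](SC)C(=O)OC` for methylthio, `[CH2:7]=[C:1](CO)C(=O)OC` for hydroxymethyl and `[CH2:7]=[C:1](Cl)C(=O)OC` for chloro. Sorted by the atom bound to C1, three members place a halogen there: fluoro, bromo and chloro. The methylthio member places a sulfur there, which bears a methyl group. The hydroxymethyl member places a carbon there, which bears a hydroxyl.

Before any number, ask what the drawings alone would suggest. The forecaster pictured an electron-poor alkene meeting a mildly electron-rich diene. It reasoned that the barrier would fall as the group on C1 withdrew electrons through the sigma framework. It reasoned that the barrier would climb as the group pushed electron density into the double bond through its lone pairs, or as it stood in the way of the forming C3-C1 bond. The forecaster expected bromine and chlorine to give the two lowest barriers, with bromine lowest of all since it should be the softer and weaker donor. The forecaster thought that fluorine would come next, since its tight lone pairs should push back into the alkene harder, and that its small size should keep it below the sulfur and carbon groups. The forecaster judged that the methylthio group would stand above that, since sulfur should be a genuine donor into the alkene and large at C1. The forecaster expected the hydroxymethyl group to give the highest barrier of the five, since its hydroxyl should bring no electronic help and a contact with the ester carbonyl should have to be disturbed on the way to the transition state.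

Now to the calculation. Unless something else is named, an energy here is an electronic energy at ωB97M-V/def2-TZVP on geometries from B3LYP-D3(BJ)/def2-SVP in the gas phase, and a barrier is counted from the separated molecules. The blind forecast that the barriers would rise in the order the bromo member, the chloro member, the fluoro member, the methylthio member and the hydroxymethyl member does not hold: in rising order of the barrier in electronic energy above the separated molecules at ωB97M-V/def2-TZVP//B3LYP-D3(BJ)/def2-SVP in the gas phase: the bromo member, 16.3 kcal/mol, and the chloro member, 16.9 kcal/mol, about the same; the hydroxymethyl member, 18.0 kcal/mol, and the fluoro member, 18.7 kcal/mol, about the same; the methylthio member, 20.0 kcal/mol. The five barriers span a range of 3.7 kcal/mol between the lowest and the highest value of the barrier in electronic energy above the separated molecules at ωB97M-V/def2-TZVP//B3LYP-D3(BJ)/def2-SVP in the gas phase in the series. Beside it stands a range of 2.3 kcal/mol between the lowest and the highest value of the barrier in electronic energy above the separated molecules at B3LYP-D3(BJ)/def2-SVP in the gas phase in the series.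

Which other quantity changes from member to member along with the barrier? We can take one at a time, beginning with the distance between C3 and C1. In rising order of the length of C3-C1 at the transition state: the fluoro member, 2.49 Å; the hydroxymethyl member, 2.57 Å; the chloro member, 2.62 Å, and the bromo member, 2.64 Å, about the same; the methylthio member, 2.84 Å. Does the C3-C1 distance go along with the barrier here? Among the five members, in four of the eight pairs that differ in both, the lower barrier in electronic energy above the separated molecules at ωB97M-V/def2-TZVP//B3LYP-D3(BJ)/def2-SVP in the gas phase goes with the shorter C3-C1 distance at the transition state, in the other four with the longer: the two do not go one way together. Now the other new bond, C8-C7. In rising order of the length of C8-C7 at the transition state: the methylthio member, 1.95 Å; the bromo member, 2.02 Å, and the chloro member, 2.02 Å, about the same; the hydroxymethyl member, 2.06 Å, and the fluoro member, 2.08 Å, about the same. Does the C8-C7 distance go along with the barrier here? Among the five members, in four of the eight pairs that differ in both, the lower barrier in electronic energy above the separated molecules at ωB97M-V/def2-TZVP//B3LYP-D3(BJ)/def2-SVP in the gas phase goes with the shorter C8-C7 distance at the transition state, in the other four with the longer: the two do not go one way together.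

The bond orders are of Wiberg's kind, in the IAO basis, at B3LYP-D3(BJ)/def2-SVP. With that measure in hand, how far have the bonds come? On average the two forming bonds stand at 34% of their change in bond order at the transition state of the bromo member; on average the two forming bonds stand at 34% of their change in bond order at the transition state of the methylthio member. The transition state is early in all five members. Looking at the two new bonds separately, at the transition state of the methylthio member, C8-C7 is further along than C3-C1, and at the transition state of the fluoro member, C3-C1 is less advanced than C8-C7. How evenly do the two bonds change across the five? In rising order of the synchronicity at the transition state: the methylthio member, 0.46; the bromo member, 0.57, and the chloro member, 0.57, about the same; the hydroxymethyl member, 0.64, and the fluoro member, 0.66, about the same.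

One quantity remains, the energy of the whole reaction. In rising order of the reaction energy in electronic energy between the separate, relaxed molecules of the two sides at ωB97M-V/def2-TZVP//B3LYP-D3(BJ)/def2-SVP in the gas phase: the bromo member, -51.5 kcal/mol, and the chloro member, -50.7 kcal/mol, and the fluoro member, -50.5 kcal/mol, about the same; the hydroxymethyl member, -48.7 kcal/mol, and the methylthio member, -48.0 kcal/mol, about the same. Does the reaction energy go along with the barrier here? Among the five members, in every pair that differs in both, the lower barrier in electronic energy above the separated molecules at ωB97M-V/def2-TZVP//B3LYP-D3(BJ)/def2-SVP in the gas phase goes with the lower reaction energy between the separate, relaxed molecules of the two sides; in three further pairs the barrier differs though the reaction energy does not.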